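`CO[CH:7]=[CH2:4].FC(F)(F)c1cccc([C:6](=[O:9])[O:1][OH:10])c1`

The forecaster thought of the methoxy group on C7 at first sight of the structures: it should make the carbon-carbon double bond rich in electrons. The step is drawn as `CO[CH:7]=[CH2:4].FC(F)(F)c1cccc([C:6](=[O:9])[O:1][OH:10])c1>>CO[C@@H:7]1[CH2:4][O:10]1.FC(F)(F)c1cccc([C:6]([OH:9])=[O:1])c1`. As drawn, from left to right, this step is an epoxidation of an alkene by a peracid (the Prilezhaev reaction). Partner A is `[CH2:4]=[CH:7]OC`, which bears C4 and C7, and partner B is `[O:9]=[C:6]([O:1][OH:10])c1cccc(C(F)(F)F)c1`, which bears O1, H10, C6, O9 and O10. The drawing alone settles which bonds must change. O10 leaves O1 and H10 and joins C4 and C7, which closes a ring of those three atoms. H10 goes to O9. Three bonds form and two break. C4-C7 drops to a single bond, O1-C6 rises to a double bond and C6-O9 drops to a single bond.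

What would the other partner bring? The forecaster reasoned that the trifluoromethyl group on the ring would pull electron density away from the peroxide bond and make O10 a better electrophile. Both effects should lower the barrier. What would the methoxy group do to the two carbons? Positive character should gather on C7 as O10 approaches, and the forecaster inferred that O10 would bind preferentially to C4. The forecaster expected C4-O10 to be the shorter of the two new carbon-oxygen bonds. The forecaster reasoned that the proton transfer would lag behind the oxygen transfer and that H10 would still sit essentially on O10 at the saddle point. The forecaster concluded that a weak peroxide bond, two activated partners and a strong release of energy would place the transition state early.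

What has to be known first is where the atoms stand at the saddle point. Take the new bond at the methylene end. The closed ring has C4-O10 measuring 1.45 Å at the product end of the path, and the optimised saddle point has C4-O10 measuring 2.00 Å at the transition state. The forecast of 2.02 Å for C4-O10 turned out 0.02 Å too long, which counts as a hit. How does the second new carbon-oxygen bond compare? C7-O10 at the transition state, 2.41 Å, is longer than C4-O10, 2.00 Å.

And where is the proton? The calculation starts from O10-H10 measuring 0.99 Å at the reactant end of the path and reaches O10-H10 measuring 1.00 Å at the transition state. The forecast of 1.02 Å for O10-H10 turned out 0.02 Å too long, which counts as a hit. The atom that receives the proton stands apart, with H10-O9 measuring 1.69 Å. The bond that must break between the two oxygens needs a look of its own. Its path runs from O10-O1 measuring 1.42 Å at the reactant end of the path to O10-O1 measuring 1.82 Å at the transition state.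

A length tells where atoms stand, yet a sceptic still has to ask how far each bond has come, and that takes a common measure. By bond order is meant the Wiberg bond order in the IAO basis, by charge the IAO charge, at B3LYP-D3(BJ)/def2-SVP. For the two new carbon-oxygen bonds, C4-O10 stands at 39% of its change in bond order at the transition state, and C7-O10 stands at 15% of its change in bond order. O10-O1 stands at 47% of its change in bond order. On the proton's side, H10-O9 stands at 8% of its change in bond order, and O10-H10 stands at 7% of its change in bond order. The several forming and breaking bonds have made 23% of their change in bond order on average. The blind forecast that the transition state would be early holds: this is an early transition state.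

Which way does charge move between the partners? Partner A has given up 0.37 e of charge at the transition state, and partner B has taken up 0.37 e of charge at the transition state. Which pair of frontier orbitals stands closer? The gap from the HOMO of partner B to the LUMO of partner A at B3LYP-D3(BJ)/def2-SVP, 8.7 eV, is larger than the gap from the HOMO of partner A to the LUMO of partner B at B3LYP-D3(BJ)/def2-SVP, 4.0 eV.

That leaves the energy, and the convention must be fixed before any figure means anything. The level is ωB97M-V/def2-TZVP//B3LYP-D3(BJ)/def2-SVP in the gas phase, the energies are given in electronic energy and a barrier is counted from the complex of the two partners, unless something else is named. Across the whole step the calculation has a reaction energy that comes to -54.4 kcal/mol between the minima at the two ends of the path, in electronic energy at ωB97M-V/def2-TZVP//B3LYP-D3(BJ)/def2-SVP in the gas phase. Who pays for reaching the saddle point? The electronic distortion energy of partner A at B3LYP-D3(BJ)/def2-SVP in the gas phase, 2.3 kcal/mol, is smaller than that of partner B, 25.2 kcal/mol. The full balance of this cost needs one further term, the attraction of the distorted partners. The 2.3 kcal/mol of electronic energy to distort partner A, the 25.2 kcal/mol of electronic energy to distort partner B and the electronic interaction energy of -19.5 kcal/mol between them add up to the barrier of 8.0 kcal/mol in electronic energy above the separated molecules at B3LYP-D3(BJ)/def2-SVP in the gas phase. One figure remains to be asked for, the climb from the complex. The calculation arrives at a barrier that comes to 25.3 kcal/mol above the complex of the two partners, in electronic energy at ωB97M-V/def2-TZVP//B3LYP-D3(BJ)/def2-SVP in the gas phase. The blind forecast of 13.0 kcal/mol for the barrier in electronic energy above the complex of the two partners at ωB97M-V/def2-TZVP//B3LYP-D3(BJ)/def2-SVP in the gas phase turned out 12.3 kcal/mol too low.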